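`[N-:7]=[N+:9]=[O:8].COC(=O)c1ccc([C:5]#[C:4]C)cc1`

How far, and which way, is the reaction energy of this step corrected between the two kinds of energy that a paper may quote?

Begin with the ring of five atoms in which the bonds change, O8, N9, N7, C5 and C4, and take it from the reaction as drawn: `[N-:7]=[N+:9]=[O:8].COC(=O)c1ccc([C:5]#[C:4]C)cc1>>COC(=O)c1ccc(-[c:5]2[n:7][n:9][o:8][c:4]2C)cc1`. The step drawn here, read from left to right, is a 1,3-dipolar cycloaddition of nitrous oxide to an alkyne.

The left side holds two molecules. The first, `[N-:7]=[N+:9]=[O:8]`, is nitrous oxide, a chain of three atoms running N7, N9, O8; as drawn, N7 carries the negative formal charge and N9 the positive one. The second, `COC(=O)c1ccc([C:5]#[C:4]C)cc1`, is the alkyne, with C4 and C5 joined by the triple bond. C4 carries a methyl group. C5 carries a benzene ring, and a methyl ester group stands on the ring carbon opposite the one bonded to C5. The right side holds one molecule, `COC(=O)c1ccc(-[c:5]2[n:7][n:9][o:8][c:4]2C)cc1`, whose new ring contains one oxygen, two nitrogens and two carbons, and which is drawn with no formal charge.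

Two bonds are new on the product side. O8-C4 forms between the oxygen end of the chain and the carbon bearing the methyl group, and N7-C5 forms between the nitrogen end and the carbon bearing the benzene ring. No bond is gone as drawn: O8-N9 and N9-N7, each double in nitrous oxide, are ring bonds in the product, and C4-C5, triple in the alkyne, is the ring bond between the two carbons.

The two reaction energies told here are taken between the separate, relaxed molecules of the two sides, as the product side's energy less the reactant side's; in this class two molecules become one; the geometries, the harmonic frequencies and the energies all come from one level, B3LYP-D3(BJ)/def2-SVP in the gas phase. In electronic energy the reaction energy is -44.0 kcal/mol, with zero-point energy -40.5 kcal/mol: this step's correction comes to +3.5 kcal/mol. The correction is a change in zero-point energy, the energy that every vibration keeps even at absolute zero: where two molecules join, part of their translation and rotation turns into new vibrations, which add to the product side's zero-point energy. Taking every class together, over 30,156 computed steps in which two molecules become one, none larger than 28 non-hydrogen atoms, the median correction is +4.5 kcal/mol, four in five from +3.4 kcal/mol to +5.6 kcal/mol; for a step whose class is not counted, that gives the rule by the count of molecules: electronic reaction energy plus 4.5 kcal/mol, margin 1.1 kcal/mol. That count is mostly of cycloadditions, though, and a whole class of any kind can lie outside its margin. Taken by itself, this class has 119 counted steps with a median correction of +3.6 kcal/mol, and +3.3 kcal/mol to +3.8 kcal/mol holds four in five; this step's own correction lies inside that range. Knowing the class sharpens the estimate: add 3.6 kcal/mol to the electronic reaction energy of a further step to reach the one with zero-point energy, margin 0.3 kcal/mol, and at least four in five of the counted corrections lie that near the median; both margins are on the correction between the two kinds of energy, neither on the level's own error. For this step the count of molecules alone leads to -39.5 kcal/mol, the calculation to -40.5 kcal/mol: a gap of 1.0 kcal/mol, inside the count's margin of 1.1 kcal/mol. Worked with the class's median, -44.0 kcal/mol plus 3.6 kcal/mol comes to -40.4 kcal/mol, which lies 0.1 kcal/mol from the computed -40.5 kcal/mol, inside the class's margin of 0.3 kcal/mol; the nearer estimate is the class's.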